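`C/[C:4]([N:8]=[N+:5]=[N-:2])=[N:7]\c1ccoc1`

Let us stand at the board and read the left-hand structure slowly. C4 carries a methyl group. It is joined to N8, the nitrogen that begins the azide chain N8, N5, N2, and it has a double bond to N7. N7 carries the furan ring. N5 bears the formal plus charge and the terminal N2 bears the formal minus charge. Here is the step as drawn: `C/[C:4]([N:8]=[N+:5]=[N-:2])=[N:7]\c1ccoc1>>C[c:4]1[n:8][n:5][n:2][n:7]1-c1ccoc1`. The new bond is N7-N2. The drawn product has a five-membered ring of one carbon and four nitrogens.

As drawn, from left to right, this step is an azide-tetrazole ring closure.

What should we anticipate from these structures alone? The forecaster reasoned that the lone pair on N7 should attack N2. The furan ring on N7 should not weaken that lone pair strongly. The methyl group on C4 was thought to help the closure. The forecaster argued that the closure should be eased by having both ends in one molecule. For the whole step, the forecaster expected a release of energy because it thought of the azide as a high-energy group. A gain from the aromatic tetrazole ring should be the main driver, and it reasoned that the lost imine conjugation should offset part of that gain.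

Now we need energies, so we fix our terms: the level is ωB97M-V/def2-TZVP//B3LYP-D3(BJ)/def2-SVP in the gas phase and the energies are given in electronic energy, unless something else is named; a barrier is counted from the minimum at the reactant end of the path. For the closure, the calculation gives a barrier of 14.6 kcal/mol in electronic energy above the minimum at the reactant end of the path at ωB97M-V/def2-TZVP//B3LYP-D3(BJ)/def2-SVP in the gas phase. The blind forecast of 20.0 kcal/mol for the barrier in electronic energy above the minimum at the reactant end of the path at ωB97M-V/def2-TZVP//B3LYP-D3(BJ)/def2-SVP in the gas phase lies 5.4 kcal/mol over the calculated value.

Let us take the kinds of energy one at a time, starting from that bare electronic value. With zero-point energy we have a barrier of 14.0 kcal/mol in electronic energy with zero-point energy above the minimum at the reactant end of the path at ωB97M-V/def2-TZVP//B3LYP-D3(BJ)/def2-SVP in the gas phase. Enthalpy comes next, with a barrier of 13.5 kcal/mol in enthalpy above the minimum at the reactant end of the path at ωB97M-V/def2-TZVP//B3LYP-D3(BJ)/def2-SVP in the gas phase. The harmonic free energy gives a barrier of 14.7 kcal/mol in free energy (harmonic, 1 atm) above the minimum at the reactant end of the path at ωB97M-V/def2-TZVP//B3LYP-D3(BJ)/def2-SVP in the gas phase. A change of standard state gives a barrier of 14.7 kcal/mol in free energy (harmonic, 1 M) above the minimum at the reactant end of the path at ωB97M-V/def2-TZVP//B3LYP-D3(BJ)/def2-SVP in the gas phase.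

The treatment of low modes after Grimme gives each vibration an entropy between that of a harmonic oscillator and that of a free rotor, the softer the vibration the closer to the rotor, while zero-point energy and enthalpy stay harmonic. With those low modes we arrive at a barrier of 14.6 kcal/mol in free energy (low modes after Grimme, 1 atm) above the minimum at the reactant end of the path at ωB97M-V/def2-TZVP//B3LYP-D3(BJ)/def2-SVP in the gas phase. The other standard state gives a barrier of 14.6 kcal/mol in free energy (low modes after Grimme, 1 M) above the minimum at the reactant end of the path at ωB97M-V/def2-TZVP//B3LYP-D3(BJ)/def2-SVP in the gas phase.

Where does the step lead? The path ends with a reaction energy of -18.4 kcal/mol in electronic energy between the minima at the two ends of the path at ωB97M-V/def2-TZVP//B3LYP-D3(BJ)/def2-SVP in the gas phase. The same path shows a reaction energy of -11.3 kcal/mol in electronic energy between the minima at the two ends of the path at B3LYP-D3(BJ)/def2-SVP in the gas phase. The blind forecast of -15.0 kcal/mol for the reaction energy in electronic energy between the minima at the two ends of the path at ωB97M-V/def2-TZVP//B3LYP-D3(BJ)/def2-SVP in the gas phase lies 3.4 kcal/mol over the calculated value.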